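The diene `Cl[C:2]1=[CH:6][CH:8]=[CH:5]C1` carries a chlorine atom on C2, and the diene `CO[C:2]1=[CH:6][CH:8]=[CH:5]C1` carries a methoxy group on that same carbon. Nothing else differs. Both rings hold five carbons, with one methylene carbon linking C2 to C5. The partner in each case is `[CH2:1]=[CH:4]C#N`, with a cyano group on C4 and a bare methylene end at C1.

Which bonds are at stake? C2-C4 forms and C5-C1 forms, so two bonds form, and the varied group sits directly on an atom that gains one of them. C4-C1 drops to a single bond, C2-C6 and C8-C5 drop to single bonds, and C6-C8 rises to a double bond. In both members the reacting atoms form a ring of six atoms at the transition state, on the exo path.

What should the change do to the barrier? The forecaster reasoned that oxygen would push lone-pair density into the diene and onto its termini. Chlorine should be a much weaker donor, and its inductive pull should withdraw density. The forecaster expected the methoxy member to have the lower barrier, and it guessed a size for the gap.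

Unless something else is named, an energy here is an electronic energy at ωB97M-V/def2-TZVP on geometries from B3LYP-D3(BJ)/def2-SVP in the gas phase, and a barrier is counted from the separated molecules. On the direction of the effect: the blind forecast that the methoxy member would have the lower barrier holds: the barrier in electronic energy above the separated molecules at ωB97M-V/def2-TZVP//B3LYP-D3(BJ)/def2-SVP in the gas phase for the methoxy member, 12.8 kcal/mol, is lower than that for the chloro member, 15.1 kcal/mol. Between the two members, the barrier in electronic energy above the separated molecules at ωB97M-V/def2-TZVP//B3LYP-D3(BJ)/def2-SVP in the gas phase of the methoxy member lies 2.3 kcal/mol below that of the chloro member. The blind forecast of 3.0 kcal/mol for the gap by which the methoxy member would lie below the other, both barriers taken in electronic energy above the separated molecules at ωB97M-V/def2-TZVP//B3LYP-D3(BJ)/def2-SVP in the gas phase, came out 0.7 kcal/mol too large, which counts as a hit. Beside these stands a second pair of barriers: the barrier in electronic energy above the separated molecules at B3LYP-D3(BJ)/def2-SVP in the gas phase for the methoxy member, 6.7 kcal/mol, is lower than that for the chloro member, 9.0 kcal/mol.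

Now the transition states, one forming bond at a time. The varied group stands on C2, and the next bond to ask about is C2-C4. C2-C4 at the transition state of the chloro member, 2.45 Å, is shorter than that bond at the transition state of the methoxy member, 2.59 Å. The bond at the other end of the diene is C5-C1, and C5-C1 at the transition state of the chloro member, 2.06 Å, is longer than that bond at the transition state of the methoxy member, 2.00 Å.

How far has each bond come in bond order? Bond orders are Wiberg bond orders in the IAO basis, at B3LYP-D3(BJ)/def2-SVP. At the transition state of the chloro member, C5-C1 is further along than C2-C4, and at the transition state of the methoxy member, C5-C1 is further along than C2-C4. The mean share of their change in bond order that the two forming bonds have made at the transition state of the chloro member, 37%, and that at the transition state of the methoxy member, 36%, are about the same. How evenly do the two bonds change? The synchronicity at the transition state of the methoxy member, 0.57, is smaller than that at the transition state of the chloro member, 0.73. As for the place on the path, the transition state is early in both members.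

Where does the step end? The products are `N#C[C@@H:4]1[CH2:1][C@H:5]2[CH:8]=[CH:6][C@:2]1(Cl)C2` and `CO[C@@:2]12[CH:6]=[CH:8][C@@H:5]([CH2:1][C@@H:4]1C#N)C2`, with the varied group still on C2, now a bridgehead carbon. The reaction energy in electronic energy between the separate, relaxed molecules of the two sides at ωB97M-V/def2-TZVP//B3LYP-D3(BJ)/def2-SVP in the gas phase for the methoxy member, -28.1 kcal/mol, is higher than that for the chloro member, -31.3 kcal/mol.

And the C5-C1 distance at the transition state: does it go along with the barrier here?

In this pair the lower barrier in electronic energy above the separated molecules at ωB97M-V/def2-TZVP//B3LYP-D3(BJ)/def2-SVP in the gas phase goes with the shorter C5-C1 distance at the transition state.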